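Picture somebody who sees only the two drawings, `[H]/N=C(/C)N(C)[C:7](=C)[N+:6]#[C-:9]` and `[H]/N=C(/C)N(C)[C:7](=C)[C:9]#[N:6]`, and has to say what happens in between. The forecaster pictured the two-atom unit made of N6 and C9 pivoting about its own middle. It reasoned that C7 would slide from the nitrogen end of that unit to the carbon end. You can check the bookkeeping on the drawings yourself. In the reactant, C7 carries a methylene end, a methylated nitrogen that belongs to an amidine, and the isocyanide group through N6. In the product, the same carbon carries the same two neighbours and a cyano group through C9. Only two bonds change: C7-N6 breaks and C7-C9 forms. With C7, N6 and C9 all involved, the reacting atoms close a ring of three atoms at the saddle point.

What did the forecaster make of the cost? The forecaster reasoned that nothing else in the molecule changes its bonding, so the barrier should come from bending the linear group into the triangle. It thought that the pivoting unit would take on some anionic character, and that C7 would have to bear some positive charge in return. The forecaster argued that the amidine nitrogen next to C7 should donate toward that carbon and, mistakenly, that this would spread the charge over two nitrogens; only the donating nitrogen, not the imine nitrogen, can share it by resonance. The barrier was expected to lie somewhat below what a plain alkyl or vinyl isocyanide would need.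

And the geometry? The forecaster expected both changing bonds to be stretched beyond ordinary single bonds in the triangle. It guessed that the distance to C9 would be the longer of the two, since it thought of carbon as the larger atom. The forecaster concluded that a structure midway along the pivot should count as a central transition state.

Now to the calculation, geometry first. At the start, the bond that has to go appears as C7-N6 at 1.39 Å at the reactant end of the path. The saddle point shows lengths of 1.74 Å for C7-C9 and 1.77 Å for C7-N6 at the transition state. Once the pivot is finished, the calculation gives C7-C9 at 1.45 Å at the product end of the path. Is this a true saddle point? The vibrational analysis finds a single imaginary frequency of 389i cm-1, and in that motion C7-N6 makes up 65% of the stretching of the two forming and breaking bonds in the imaginary mode.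

How far have the bonds changed there? One convention is needed for that: bond orders are Wiberg bond orders in the IAO basis and charges are IAO charges, at B3LYP-D3(BJ)/def2-SVP. The calculation gives a C7-C9 bond order of 0.55 at the transition state and a C7-N6 bond order of 0.45. Read as progress, on average the two forming and breaking bonds stand at 54% of their change in bond order. The calculation also gives a synchronicity of 0.94 at the transition state, and along the path the bonds change in one stage.

What about the charges that the forecaster's argument turned on? On the migrating carbon the calculation gives a charge of 0.19 e on C7 at the reactant end of the path and then a charge of 0.20 e on C7 at the transition state. For the nitrogen end of the pivoting unit it gives a charge of -0.12 e on N6 at the reactant end of the path and a charge of -0.22 e on N6 at the transition state.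

You now need the energies, and with them a second convention: energies are given in electronic energy at ωB97M-V/def2-TZVP//B3LYP-D3(BJ)/def2-SVP in the gas phase, unless something else is named, and a barrier is counted from the minimum at the reactant end of the path. For the climb to the triangle the calculation gives a barrier of 32.4 kcal/mol in electronic energy above the minimum at the reactant end of the path at ωB97M-V/def2-TZVP//B3LYP-D3(BJ)/def2-SVP in the gas phase. For the whole step from isocyanide to nitrile it gives a reaction energy of -17.4 kcal/mol in electronic energy between the minima at the two ends of the path at ωB97M-V/def2-TZVP//B3LYP-D3(BJ)/def2-SVP in the gas phase.

That leaves the comparison, item by item. On the height of the climb: the blind forecast of 33.0 kcal/mol for the barrier in electronic energy above the minimum at the reactant end of the path at ωB97M-V/def2-TZVP//B3LYP-D3(BJ)/def2-SVP in the gas phase came out 0.6 kcal/mol too high, which counts as a hit. On the forming bond: the blind forecast of 1.88 Å for C7-C9 at the transition state came out 0.14 Å too long, which counts as a hit. On the breaking bond: the forecast of 1.80 Å for C7-N6 came out 0.03 Å too long, which counts as a hit. On where the saddle point stands along the path: the blind forecast that the transition state would be central holds: this is a central transition state.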